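The groups at the reacting atoms can be read directly from the reaction as drawn, `C[N-:9][N+:6]#[C:8]C(F)(F)F.N#C[C:4]#[CH:7]>>C[n:9]1[n:6][c:8](C(F)(F)F)[cH:7][c:4]1C#N`. In the left-hand molecule a methyl group sits on N9, which carries the formal negative charge. N6, with the formal positive charge, bears no substituent; it is joined to N9 on one side and by a triple bond to C8 on the other. C8 carries a trifluoromethyl group. In the second molecule C4 and C7 are the two carbons of a carbon-carbon triple bond: C4 carries a cyano group, and C7 carries a single hydrogen. The step drawn here, read from left to right, is a 1,3-dipolar cycloaddition of a nitrile imine to an alkyne.

Two bonds form, and both link the two molecules. C8-C7 forms between the carbon bearing the trifluoromethyl group and the hydrogen-bearing alkyne carbon. N9-C4 forms between the methyl-bearing nitrogen and the cyano-bearing alkyne carbon. No bond breaks in the step as drawn. N9 and C8 are the two ends of the chain through N6, and C4 and C7 are the two ends of the triple bond, so each end of the one is joined to an end of the other. At the saddle point the reacting atoms form a ring of five atoms.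

The product is a pyrazole, a five-membered ring made up of N9, N6, C8, C7 and C4, and it carries no formal charges. Read around the ring, the substituents are the methyl group on N9, none on N6, the trifluoromethyl group on C8, the hydrogen on C7 and the cyano group on C4. The methyl and cyano groups therefore stand on neighbouring ring atoms, while C7 lies between the carbons that bear the trifluoromethyl and cyano groups. C8-N6, drawn as a triple bond in the reactant, is a ring bond in the product, and so is C7-C4. N6 and N9 remain joined, as a ring bond. The methyl, trifluoromethyl and cyano groups keep their own bonds throughout the step as drawn. The path of this step runs from the two molecules to the pyrazole, with the saddle point between them.

Energies are electronic, at B3LYP-D3(BJ)/def2-SVP in the gas phase, counted from the complex of the two partners; how far a bond has come means the share made of its change in Wiberg bond order between the path's two ends. 5.1 kcal/mol up to the saddle point, -110.5 kcal/mol from end to end of the path. At the saddle point C8-C7 measures 2.27 Å (bond order 0.24) and N9-C4 measures 2.61 Å (bond order 0.12). At the saddle point the two forming bonds have come 13% of their way on the mean; its class, 149 steps computed alike, has a median of 15%, with eight of ten from 13% to 17%: this step lies at the lower edge of that span, within a point of its end. Cut in two at their median reaction energy, -107.9 kcal/mol, these steps part so: the more downhill half has its saddle points at a median of 14%, the other half at 16%: 2 points apart, the more downhill half the less far along, but step by step the tie is weak (a correlation of +0.44 between reaction energy and progress; under +0.50): in this class the two halves do not part clearly; this step is of the more downhill half. Three classes, computed alike and ordered by their median reaction energies, each with that median and, behind it, the median of how far the bonds have come at its saddle points: this step's class, 149 steps: -107.9 kcal/mol, 15%; a 1,3-dipolar cycloaddition of an azimine to an alkene, 45 steps: -26.9 kcal/mol, 39%; a 1,5-shift of an acyl group between the two oxygens of an enol ester of a 1,3-dicarbonyl compound, 73 steps: +0.3 kcal/mol, 50%. Within 2 points of the median of this step's class: there lie eight of ten or more of its steps, and so much a next step of the class has to allow for.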